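I start with the rings. A piperazine ring shares a carbon-carbon edge with a cyclohexane ring, and a quinazoline, a benzene ring fused to a pyrimidine ring, hangs on the other piperazine nitrogen: `c1(c(cc2c(c1)nc(N1C[CH2:5][N:1]([C:3]([CH2:6]CCCC)=[O:2])[C@@H:4]3[C@H]1CCCC3)nc2N)OC)OC`. The quinazoline also bears an amino group and methoxy groups. OrbMol v2 (a neural network potential) yielded both energies and geometries. Now I look at N1. It holds C3, C4 and C5. C3 is the carbonyl carbon, with O2 on it and C6 at the head of a pentyl chain. No bond forms or breaks: this is a rotation around the bond from carbon to nitrogen of a tertiary amide. The acyl group swings against the whole ring system. The flanks of N1 differ. C4 is a fusion carbon, shared with the cyclohexane ring and carrying a hydrogen. C5 is a methylene of the piperazine ring.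

I put my questions down. Which flank faces O2 when the motion begins, and which when it ends? How do the flanks pass the carbonyl at the top? How far does C3-N1 stretch? Does N1 fold toward a pyramid? Do the carbonyl and C3-C6 respond? What does the turn cost in each direction?

I take the shape in order. At the outset C4 stands on the side of O2, and at the finish C5 does. The dihedral angle O2-C3-N1-C4 is about 5° at the outset, -63° at the top and about -175° at the finish. At the top the dihedral angle O2-C3-N1-C5 comes to 68°; it is about 155° at the outset and about 25° at the finish. At the top C4 and C5 straddle the carbonyl plane and lean toward O2. C3-N1 passes from 1.37 Å at the outset to 1.44 Å at the top and to 1.38 Å at the finish. The sum of the three bond angles at N1 is 355° at the outset, about 340° at the top and 358° at the finish. At the outset C3-O2 is 1.22 Å, at the top 1.21 Å, at the finish 1.22 Å. At the top C3-C6 reads 1.51 Å; it is 1.53 Å at the outset and 1.52 Å at the finish.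

I turn to the energies. The zero is the starting form, with gas-phase electronic energy, save where noted. I read a 12.5 kcal/mol barrier in electronic energy. The path was followed from a single initial conformer. My table also gives a free energy barrier of 11.8 kcal/mol at 298 K (Grimme's treatment of low modes). I then note 7.6 kcal/mol in electronic energy for the reverse step. The end lies 4.9 kcal/mol above the start in electronic energy. In free energy at 298 K the end lies at 4.1 kcal/mol against the start. The potential was fitted to ωB97M-V with def2-TZVPD. I keep my eye on N1 for a last remark. Only one of the two paths over the top was calculated.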